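`[CH:9]#[N+:1][S-:3].C[C:4](C)=[N:5]C(F)(F)F`

C9-C4 and S3-N5 are the two bonds to be made in `[CH:9]#[N+:1][S-:3].C[C:4](C)=[N:5]C(F)(F)F>>C[C:4]1(C)[CH:9]=[N:1][S:3][N:5]1C(F)(F)F`.

As drawn, from left to right, this step is a 1,3-dipolar cycloaddition of a nitrile sulfide to an imine.

This way round is one of two ways in which these two partners could add; calculation alone does not settle which way such partners take in an experiment.

What does the left side hold? One molecule is the nitrile sulfide `[CH:9]#[N+:1][S-:3]`, a chain of C9, N1 and S3. C9 carries a single hydrogen and is joined to N1 by a triple bond. N1 bears a positive formal charge, S3 a negative one. The other molecule is the imine `C[C:4](C)=[N:5]C(F)(F)F`. Its C4 carries two methyl groups, its N5 the trifluoromethyl group, and a double bond joins C4 to N5.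

Does any bond break outright? As drawn, none does. C9-N1, triple on the left, is a double bond on the right. C4-N5 drops to a single bond.

What does the right side hold? It holds one molecule, `C[C:4]1(C)[CH:9]=[N:1][S:3][N:5]1C(F)(F)F`, drawn with no formal charges. Its five-membered ring holds C4, C9, N1, S3 and N5.

Which end meets which? C9-C4 links the carbon end of the nitrile sulfide to the carbon of the imine, and S3-N5 links the sulfur end to the imine nitrogen.

In this class two molecules become one; both reaction energies are taken between the separate, relaxed molecules of the two sides, the reactant side's energy being taken off the product side's; energies, geometries and harmonic frequencies alike come from B3LYP-D3(BJ)/def2-SVP, gas phase.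

This step has an electronic reaction energy of -26.5 kcal/mol; with zero-point energy it stands at -22.0 kcal/mol: a correction of +4.5 kcal/mol.

The correction is a change in zero-point energy, the energy that every vibration keeps even at absolute zero: where two molecules join, part of their translation and rotation turns into new vibrations, which add to the product side's zero-point energy.

Across all classes, over 22,029 computed steps in which two molecules become one (none larger than 28 non-hydrogen atoms), the median correction is +4.5 kcal/mol, four in five from +3.4 kcal/mol to +5.6 kcal/mol; a step of an unknown class can go by this: add 4.5 kcal/mol to its electronic reaction energy, give or take 1.1 kcal/mol. That count is mostly of cycloadditions, though, and a whole class of any kind can lie outside its margin.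

Among 69 counted steps of this class the median correction is +3.9 kcal/mol; +3.4 kcal/mol to +4.7 kcal/mol holds four in five; the step told here stands inside that range.

For a further step of the class: add 3.9 kcal/mol to its electronic reaction energy to obtain the one with zero-point energy; margin 0.8 kcal/mol (how far that range reaches from its median); it is the correction's spread that the margin measures: how accurate the reaction energy is at this level is another matter.

On this step the rule by the count of molecules gives -22.0 kcal/mol, which is the computed value to the tenth.

By the class's rule the estimate is -26.5 kcal/mol plus 3.9 kcal/mol, or -22.6 kcal/mol: a gap of 0.6 kcal/mol to the computed -22.0 kcal/mol, inside that rule's margin of 0.8 kcal/mol; here the coarser rule comes nearer.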